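`CC1=[C:11](C(F)(F)F)[C@H:3]2[N:5]=[N:8][C@:10]1(C)[N:6]=[N:4]2`

The question: across five members that differ in the group on C11, how high is the barrier to losing a molecule of nitrogen, and which other quantity changes from member to member along with it?

Take the trifluoromethyl member as drawn, `CC1=[C:11](C(F)(F)F)[C@H:3]2[N:5]=[N:8][C@:10]1(C)[N:6]=[N:4]2>>Cc1[c:10](C)[n:8][n:5][cH:3][c:11]1C(F)(F)F.[N:4]#[N:6]`. The atoms that give up a bond are the two bridgeheads, C3 and C10. C3 carries a hydrogen and C10 carries a methyl group. C3 also holds N4 and N5, while C10 holds N6 and N8; N4 is doubly bonded to N6, and N5 to N8. The third bridge is a carbon-carbon double bond: one of its carbons is C11, bonded to C3 and bearing the group that varies, and the other bears a methyl group and is bonded to C10.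

All five members share this frame and the same change. C10-N6 breaks and N4-C3 breaks, and the drawing has no bond that forms. N4 and N6 leave as `N#N`. What stays behind is `Cc1nncc(C(F)(F)F)c1C`, which holds a six-membered ring with two adjacent nitrogens.

The members differ at C11 alone, and they fall into groups by the atom that joins the group to the ring. In `C[C:1]1=[C:11](CO)[C@H:3]2[N:5]=[N:8][C@:10]1(C)[N:6]=[N:4]2`, `COC[C:11]1=[C:1](C)[C@:10]2(C)[N:8]=[N:5][C@H:3]1[N:4]=[N:6]2` and `CC[C:11]1=[C:1](C)[C@:10]2(C)[N:8]=[N:5][C@H:3]1[N:4]=[N:6]2` that atom is a methylene carbon. The hydroxymethyl and methoxymethyl groups have an oxygen on it, and the ethyl group has a methyl on it. In `CC1=[C:11](C(F)(F)F)[C@H:3]2[N:5]=[N:8][C@:10]1(C)[N:6]=[N:4]2` the joining atom is a carbon with three fluorines, and in `CS[C:11]1=[C:1](C)[C@:10]2(C)[N:8]=[N:5][C@H:3]1[N:4]=[N:6]2` it is a sulfur. In every member, the joining atom lies two bonds from C3 and three bonds from C10.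

This leaves three things to settle. How high is the barrier in each group? Does the reaction energy change along with it? And how far have the two breaking bonds come at the transition state?

The setting, unless another is named: electronic energy, ωB97M-V/def2-TZVP//B3LYP-D3(BJ)/def2-SVP, the gas phase, with a barrier measured from the reactant at its lowest located minimum.

Begin with the two groups that are joined through something other than a methylene carbon: in the calculation, the barrier in electronic energy above the reactant at its lowest located minimum at ωB97M-V/def2-TZVP//B3LYP-D3(BJ)/def2-SVP in the gas phase for the trifluoromethyl member, 1.9 kcal/mol, and that for the methylthio member, 2.6 kcal/mol, are about the same. Two of the methylene-linked groups hold an oxygen, and for this pair the barrier in electronic energy above the reactant at its lowest located minimum at ωB97M-V/def2-TZVP//B3LYP-D3(BJ)/def2-SVP in the gas phase for the hydroxymethyl member, 3.5 kcal/mol, and that for the methoxymethyl member, 3.4 kcal/mol, are about the same. That leaves the ethyl group, with a 2.4 kcal/mol barrier in electronic energy above the reactant at its lowest located minimum at ωB97M-V/def2-TZVP//B3LYP-D3(BJ)/def2-SVP in the gas phase for the ethyl member. The whole series spans a range of 1.6 kcal/mol between the lowest and the highest value of the barrier in electronic energy above the reactant at its lowest located minimum at ωB97M-V/def2-TZVP//B3LYP-D3(BJ)/def2-SVP in the gas phase in the series. Beside it stands a range of 1.0 kcal/mol between the lowest and the highest value of the barrier in electronic energy above the reactant at its lowest located minimum at B3LYP-D3(BJ)/def2-SVP in the gas phase in the series.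

Now the reaction energies, taken in the same groups. The first pair has a reaction energy of -60.4 kcal/mol in electronic energy between the separate, relaxed molecules of the two sides at ωB97M-V/def2-TZVP//B3LYP-D3(BJ)/def2-SVP in the gas phase for the trifluoromethyl member and a reaction energy of -61.2 kcal/mol in electronic energy between the separate, relaxed molecules of the two sides at ωB97M-V/def2-TZVP//B3LYP-D3(BJ)/def2-SVP in the gas phase for the methylthio member. The oxygen-bearing pair has a reaction energy of -60.3 kcal/mol in electronic energy between the separate, relaxed molecules of the two sides at ωB97M-V/def2-TZVP//B3LYP-D3(BJ)/def2-SVP in the gas phase for the hydroxymethyl member and a reaction energy of -60.0 kcal/mol in electronic energy between the separate, relaxed molecules of the two sides at ωB97M-V/def2-TZVP//B3LYP-D3(BJ)/def2-SVP in the gas phase for the methoxymethyl member. Then comes a reaction energy of -60.7 kcal/mol in electronic energy between the separate, relaxed molecules of the two sides at ωB97M-V/def2-TZVP//B3LYP-D3(BJ)/def2-SVP in the gas phase for the ethyl member.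

The last question concerns the bonds themselves. Bond orders are Wiberg bond orders in the IAO basis, at B3LYP-D3(BJ)/def2-SVP. Where on the path does the saddle point lie? The calculation places it clearly: the transition state is early in all five members.

How far has C10-N6 come in each member? Reading along the same groups, C10-N6 has made 23% of its change in bond order at the transition state of the trifluoromethyl member, and C10-N6 has made 26% of its change in bond order at the transition state of the methylthio member. For the oxygen-bearing pair, C10-N6 has made 23% of its change in bond order at the transition state of the hydroxymethyl member, and C10-N6 has made 24% of its change in bond order at the transition state of the methoxymethyl member. For the ethyl group, C10-N6 has made 24% of its change in bond order at the transition state of the ethyl member.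

Take the methylthio member, with sulfur on C11, and turn to the other bond: N4-C3 has made 23% of its change in bond order at the transition state of the methylthio member. Comparing the two bonds in this member, C10-N6 and N4-C3 are about equally far along at the transition state of the methylthio member. Its saddle point shows lengths of 1.71 Å for C10-N6 and 1.68 Å for N4-C3 at the transition state of the methylthio member.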